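Notes to self on this pair. The isopropyl member: `CC(C)[C@H:8]([CH2:2][CH:3]=[CH2:4])[CH:6]=[CH2:9]>>CC(C)/[CH:8]=[CH:6]\[CH2:9][CH2:4][CH:3]=[CH2:2]`. The trimethylsilyl member: `C[Si](C)(C)[C@H:8]([CH2:2][CH:3]=[CH2:4])[CH:6]=[CH2:9]>>C[Si](C)(C)/[CH:8]=[CH:6]\[CH2:9][CH2:4][CH:3]=[CH2:2]`.

Taken from left to right as drawn, the one reaction is a Cope rearrangement and so is the other.

Single change between the two structures: the group on C8, an isopropyl group in the isopropyl member and a trimethylsilyl group in the trimethylsilyl member. Left-hand side of each: an open-chain diene branched at C8, a stereocentre as drawn. C8 carries the group, an allyl arm through C2, with C3 double-bonded to C4, and a vinyl arm, with C6 double-bonded to C9. Right-hand side of each: a diene with an unbranched chain running from the group through C8, C6, C9, C4 and C3 to C2, a methylene end.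

The bond changes are the same for both members. C4-C9 forms, joining the ends of the two arms. C2-C8 breaks, and the allyl arm is gone from C8. C3-C2 rises to a double bond, and so does C8-C6. C4-C3 drops to a single bond, and so does C6-C9.

The group stands directly on C8 on both sides, an atom whose bonds change. On the left C8 is one end of the bond that breaks; on the right it is one end of the new C8-C6 double bond, with the group and C9 drawn cis across it.

Which member has the lower, that is the more negative, reaction energy is said only for differences above 1.0 kcal/mol; either member's reaction energy is a difference between the reactant and the product, each at its lowest located minimum: right-hand side less left-hand side; the four reaction energies are electronic energies, computed for the gas phase; structures are not part of the comparison: reactants and products are those optimised at B3LYP-D3(BJ)/def2-SVP for both levels.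

At B3LYP/def2-SVP the isopropyl member shows a reaction energy of -4.0 kcal/mol, the trimethylsilyl member one of -1.7 kcal/mol; the isopropyl member's reaction energy is the lower of the two, by 2.3 kcal/mol.

At B3LYP-D3(BJ)/def2-SVP the reaction energy of the isopropyl member is -1.4 kcal/mol and that of the trimethylsilyl member -1.1 kcal/mol: too close to call, the difference being 0.3 kcal/mol.

Run the trimethylsilyl member's reaction forwards and the isopropyl member's backwards, on paper: the energy of that exchange is the trimethylsilyl member's reaction energy less the isopropyl member's.

The isopropyl member's reaction energy shifts by +2.6 kcal/mol between B3LYP/def2-SVP and B3LYP-D3(BJ)/def2-SVP; the trimethylsilyl member's shifts by +0.6 kcal/mol; the difference reads +2.3 kcal/mol at B3LYP/def2-SVP and +0.3 kcal/mol at B3LYP-D3(BJ)/def2-SVP and so changes by 2.0 kcal/mol.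

From 192 reactions of this class 249 pairs were formed and counted: a pair's difference changes by a median of 0.9 kcal/mol, against 1.2 kcal/mol for a reaction energy alone, both as sizes; in eight pairs out of ten the change is 1.7 kcal/mol or less; of 201 pairs with a lower member at B3LYP/def2-SVP, that member is still the lower at B3LYP-D3(BJ)/def2-SVP in 160, the other one in 2, and the call is too close in 39; this pair is part of that count.

If the pair is a new one of this class, the difference at B3LYP/def2-SVP is kept as the estimate at B3LYP-D3(BJ)/def2-SVP, with 1.7 kcal/mol either way covering eight cases out of ten; the ranking is kept in 160 of 201 ranked pairs; single reaction energies are shifted more, but less than twice as much: 1.2 kcal/mol against 0.9 kcal/mol in the median; what is measured is the change of level, not the error of either level.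

In this pair the difference changes by 2.0 kcal/mol, outside the rule's 1.7 kcal/mol; and a ranking is possible at B3LYP/def2-SVP (the isopropyl member lower) but not at B3LYP-D3(BJ)/def2-SVP.

How often such an estimate holds was counted on some computed cases of the class; for further cases it may hold less often.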